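The bonds I have to make in `C[CH:4]=[N+:2]=[N-:3].COc1ccc(C[C:5]#[CH:8])cc1>>COc1ccc(C[C:5]2=[CH:8][N:3]=[N:2][C@@H:4]2C)cc1` are C4-C5 and N3-C8. Reading the drawing, C4 is the diazo carbon with its methyl group, N3 is the end nitrogen, C5 is the alkyne carbon carrying the methylene group that leads to the methoxyphenyl ring, and C8 is the alkyne carbon with a hydrogen on it. No bond breaks outright. C4-N2 drops to a single bond, and C5-C8, drawn triple on the left, is drawn double on the right. The new ring in the product holds five atoms: C4, C5, C8, N3 and N2.

As drawn, from left to right, this step is a 1,3-dipolar cycloaddition of a diazo compound to an alkyne.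

What I want from a calculation on this step is plain. How high is the barrier? How much energy comes out once the ring is closed? And how far does that barrier differ from one level of theory to another?

The structures behind all of this, the saddle point, where the reacting atoms form a ring of five atoms, and the minima on both sides, were optimised at B3LYP-D3(BJ)/def2-SVP. Every other level named here is a single point on those structures.

Unless something else is named, an energy here is an electronic energy at B3LYP-D3(BJ)/def2-SVP in the gas phase and a barrier is counted from the separated molecules.

For the step as drawn, the calculation arrives at a barrier of 10.3 kcal/mol at B3LYP-D3(BJ)/def2-SVP in the gas phase, in electronic energy, above the separated molecules. Closing the ring comes with a reaction energy of -57.6 kcal/mol at B3LYP-D3(BJ)/def2-SVP in the gas phase, in electronic energy, between the separate, relaxed molecules of the two sides.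

The structures stay as they are. Next comes M06-2X/6-311+G(d,p). On the same structures, the step now has a barrier of 12.9 kcal/mol at M06-2X/6-311+G(d,p)//B3LYP-D3(BJ)/def2-SVP in the gas phase, in electronic energy, above the separated molecules. Closing the ring comes with a reaction energy of -57.8 kcal/mol at M06-2X/6-311+G(d,p)//B3LYP-D3(BJ)/def2-SVP in the gas phase, in electronic energy, between the separate, relaxed molecules of the two sides. How far is that barrier from the starting figure? In electronic energy in the gas phase, the change from B3LYP-D3(BJ)/def2-SVP to M06-2X/6-311+G(d,p)//B3LYP-D3(BJ)/def2-SVP raises the barrier, counted from the separated molecules, by 2.6 kcal/mol.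

The remaining level is ωB97M-V/def2-TZVP. Here the step has a barrier of 13.7 kcal/mol at ωB97M-V/def2-TZVP//B3LYP-D3(BJ)/def2-SVP in the gas phase, in electronic energy, above the separated molecules. Closing the ring comes with a reaction energy of -59.9 kcal/mol at ωB97M-V/def2-TZVP//B3LYP-D3(BJ)/def2-SVP in the gas phase, in electronic energy, between the separate, relaxed molecules of the two sides. And how far is this barrier from the starting figure? In electronic energy in the gas phase, the change from B3LYP-D3(BJ)/def2-SVP to ωB97M-V/def2-TZVP//B3LYP-D3(BJ)/def2-SVP raises the barrier, counted from the separated molecules, by 3.4 kcal/mol.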